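Notes to self on the ring opening of `C[c:5]1[n:7][cH:8][cH:9][o:3]1` to `[CH2:9]=[C:8]=[N:7][C:5](C)=[O:3]`. The forecaster's first thought on seeing the structures: it reasoned that cutting the ring carbon-oxygen bond alone would leave C9 short of electrons, like a carbene centre. The forecaster argued that the shift of H8 from C8 to the neighbouring C9 should repair that deficiency. The forecaster pictured the rest of the skeleton then unfolding into the cumulated chain from N7 to C9, with O3 expected to end as the carbonyl oxygen of the acetyl group on N7.

For reference, what the drawn structures require. The reactant is a five-membered ring with a methyl group on C5. In the labelled form the step is `C[c:5]1[n:7][cH:8][cH:9][o:3]1>>C[C:5]([N:7]=[C:8]=[CH2:9])=[O:3]`. C9-O3 breaks, C8-H8 breaks, C9-H8 forms. In the product N7 is joined to C5 on one side and to C8 on the other, and C9 carries two hydrogens.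

On the barrier, the forecaster reasoned that the step should cost the stabilisation of the ring. It also thought that H8 would have to pass through a tight three-centre bridge over C8 and C9. The forecaster expected the price to stay under that of an outright homolysis, since the hydrogen shift and the developing carbonyl group should pay part of it back.

On the geometry, the forecaster pictured H8 roughly midway between the two carbons, and it expected the old bond to C8 to be stretched and the new bond to C9 to be already drawn in. The forecaster thought that the ring would be partly opened while the cumulated chain would still be unformed, and it judged the transition state to be central on that reasoning.

Now the calculation, geometry to begin with. The reacting atoms form a ring of six atoms at the saddle point, which has a single imaginary frequency of 530i cm-1. The departing bond starts as C8-H8 measuring 1.09 Å at the reactant end of the path, and the optimised saddle point has C8-H8 measuring 1.19 Å at the transition state. The forecast of 1.30 Å for C8-H8 was 0.11 Å too long, which counts as a hit. The new bond to hydrogen is found as C9-H8 measuring 1.62 Å, on its way to C9-H8 measuring 1.09 Å at the product end of the path. For this distance, the blind forecast of 1.35 Å for C9-H8 at the transition state was 0.27 Å too short. The ring bond to oxygen goes from C9-O3 measuring 1.37 Å at the reactant end of the path to C9-O3 measuring 2.82 Å at the transition state. About the motion at the saddle point itself: of the stretching of the three forming and breaking bonds in the imaginary mode, C9-H8 makes up 85%.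

Next question: how far has each bond come? A convention for my later self: by bond order is meant the Wiberg bond order in the IAO basis, by charge the IAO charge, at B3LYP-D3(BJ)/def2-SVP. In these terms C9-O3 stands at 91% of its change in bond order at the transition state, while C8-H8 stands at 32% of its change in bond order and C9-H8 stands at 26% of its change in bond order. The sequence is stated plainly: along the path C9-O3 changes before C9-H8, and along the path C9-O3 changes before C8-H8. Still, along the path the bonds change in one stage. The skeleton bonds show C5-O3 with a bond order of 1.77 at the transition state, C5-N7 with a bond order of 1.06 and N7-C8 with a bond order of 1.58. The three forming and breaking bonds have made 50% of their change in bond order on average, and the calculation attaches a synchronicity of 0.58 at the transition state. Where that places the saddle point on the path: the blind forecast that the transition state would be central holds: the transition state is central.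

Charges, each beside its starting value. O3 goes from -0.25 e on O3 at the reactant end of the path to -0.43 e on O3 at the transition state. C9 goes from -0.02 e on C9 at the reactant end of the path to -0.17 e on C9 at the transition state.

Finally the energies. Convention: unless something else is named, an energy here is an electronic energy at ωB97M-V/def2-TZVP on geometries from B3LYP-D3(BJ)/def2-SVP in the gas phase, and a barrier is counted from the minimum at the reactant end of the path. The ends of the path are separated by a reaction energy in electronic energy between the minima at the two ends of the path at ωB97M-V/def2-TZVP//B3LYP-D3(BJ)/def2-SVP in the gas phase that comes to 23.6 kcal/mol. Two other functionals as a cross-check: one has an 84.5 kcal/mol barrier in electronic energy above the minimum at the reactant end of the path at B3LYP-D3(BJ)/def2-SVP in the gas phase. The other has an 88.3 kcal/mol barrier in electronic energy above the minimum at the reactant end of the path at M06-2X/def2-TZVP//B3LYP-D3(BJ)/def2-SVP in the gas phase. The reference value is an 85.6 kcal/mol barrier in electronic energy above the minimum at the reactant end of the path at ωB97M-V/def2-TZVP//B3LYP-D3(BJ)/def2-SVP in the gas phase. Against that number, the blind forecast of 62.0 kcal/mol for the barrier in electronic energy above the minimum at the reactant end of the path at ωB97M-V/def2-TZVP//B3LYP-D3(BJ)/def2-SVP in the gas phase was 23.6 kcal/mol too low.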